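Start with what sits on the four-membered ring of `O=[C:6]1[CH2:9][CH2:3][N:4]1c1ccncc1`: the ring nitrogen N4 carries a pyridine ring, joined through the carbon opposite the pyridine nitrogen, and its neighbour C6 is the carbonyl carbon, double-bonded to its oxygen. The other two ring atoms, C3 on N4 and C9 on C6, are plain methylene carbons with two hydrogens each and no substituent. The reaction as drawn is `O=[C:6]1[CH2:9][CH2:3][N:4]1c1ccncc1>>O=[C:6]=[N:4]c1ccncc1.[CH2:9]=[CH2:3]`. As drawn, from left to right, this step is a [2+2] cycloreversion of a beta-lactam to an alkene and an isocyanate. Two ring bonds break, C9-C6 and C3-N4, and they lie opposite each other in the ring. C9-C3 rises to a double bond, and this pair of methylene carbons leaves as the alkene, each carbon now bearing its partner and its two hydrogens. N4-C6 rises to a double bond in the isocyanate: C6 now bears two double bonds, one to N4 and one to its oxygen, and N4 bears C6 and the pyridine ring alone.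

Geometries from B3LYP-D3(BJ)/def2-SVP; on them electronic energies in the gas phase, barriers from the reactant at its lowest located minimum. At B3LYP-D3(BJ)/def2-SVP this step's barrier is 58.2 kcal/mol, at B3LYP-D3(BJ)/def2-TZVP 53.3 kcal/mol: a move by -4.9 kcal/mol. Of its class 43 steps are computed alike: for them that move has a median of -4.8 kcal/mol, and eight of ten lie between -5.3 kcal/mol and -4.2 kcal/mol: this step lies inside that span. What carries over to a next step computed alike is the barrier at B3LYP-D3(BJ)/def2-SVP plus the class's median, with an allowance of 0.6 kcal/mol, as an estimate of the barrier at B3LYP-D3(BJ)/def2-TZVP: of the steps counted, eight of ten or more bear that out. 4.9 kcal/mol is this step's miss with nothing added, 0.1 kcal/mol its miss with the median added (58.2 kcal/mol gives 53.4 kcal/mol, against 53.3 kcal/mol at B3LYP-D3(BJ)/def2-TZVP); the second is within the allowance. This step belongs to the 43 steps counted.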